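The first thought from the structures alone was that this step should be hard, with no metal or acid to polarise the carbonyl group. The structures are these: `[CH3:6][OH:4].C[C:1](c1cc(F)cc(F)c1)=[O:7]>>[CH2:6]=[O:4].C[C@H:1](c1cc(F)cc(F)c1)[OH:7]`. The step drawn here, read from left to right, is an uncatalysed transfer of two hydrogens from an alcohol to a carbonyl group. Partner A is `[CH3:6][OH:4]`, which bears H4, O4, C6 and H6, and partner B is `C[C:1](=[O:7])c1cc(F)cc(F)c1`, which bears C1 and O7.

What can be read off the drawing? H6-C6 and O4-H4 break, while H6-C1 and H4-O7 form. C6-O4 rises to a double bond, and C1-O7 drops to a single bond.

What would have to be paid for? The forecaster reasoned that H6 would have to bridge two carbons at a long separation with poor overlap. The forecaster argued that two sigma bonds and one pi bond would have to reorganise in the same event. Where should H6 stand at the top of the climb? The forecaster expected a roughly symmetric passage between C6 and C1. And what of the transition state as a whole? The forecaster pictured the transfer between the oxygens lagging and offsetting any advance of H6, and it concluded that the transition state should be central.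

Each of these claims needs a number, and the first thing to establish is whether there is one barrier to cross at all. The calculation locates a transition state with a single imaginary frequency of 1377i cm-1, and the path has a single stage.

How much does the crossing cost? The level is ωB97M-V/def2-TZVP//B3LYP-D3(BJ)/def2-SVP in the gas phase, the energies are given in electronic energy and a barrier is counted from the separated molecules, unless something else is named. The two sides of the step are separated by a reaction energy that comes to 8.8 kcal/mol in electronic energy between the separate, relaxed molecules of the two sides at ωB97M-V/def2-TZVP//B3LYP-D3(BJ)/def2-SVP in the gas phase. A first estimate of the climb is a 25.0 kcal/mol barrier in electronic energy above the separated molecules at B3LYP-D3(BJ)/def2-SVP in the gas phase. The calculation then gives a 33.6 kcal/mol barrier in electronic energy above the separated molecules at ωB97M-V/def2-TZVP//B3LYP-D3(BJ)/def2-SVP in the gas phase. The blind forecast of 40.0 kcal/mol for the barrier in electronic energy above the separated molecules at ωB97M-V/def2-TZVP//B3LYP-D3(BJ)/def2-SVP in the gas phase turned out 6.4 kcal/mol too high.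

What does bending each molecule into its transition-state shape cost? The electronic distortion energy of partner A at B3LYP-D3(BJ)/def2-SVP in the gas phase, 56.9 kcal/mol, is larger than that of partner B, 16.7 kcal/mol. Next comes an electronic interaction energy of -48.5 kcal/mol between the two distorted partners at the transition state at B3LYP-D3(BJ)/def2-SVP in the gas phase.

Where, then, does H6 stand? The path opens with an H6-C6 distance of 1.11 Å at the reactant end of the path. Then comes an H6-C6 distance of 1.33 Å at the transition state. The forecast of 1.37 Å for H6-C6 turned out 0.04 Å too long, which counts as a hit. On the receiving carbon, the path closes with an H6-C1 distance of 1.11 Å at the product end of the path. The optimised structure has an H6-C1 distance of 1.36 Å at the transition state. The forecast of 1.38 Å for H6-C1 turned out 0.02 Å too long, which counts as a hit. And H4, between the two oxygens? The same structure has an O4-H4 distance of 1.26 Å and an H4-O7 distance of 1.13 Å.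

Distances alone leave the electrons unaccounted for, so they are the next thing to ask about. By bond order is meant the Wiberg bond order in the IAO basis, by charge the IAO charge, at B3LYP-D3(BJ)/def2-SVP. Do the charges on the two carbons move? The path opens with a charge of -0.16 e on C6 at the reactant end of the path and a charge of 0.39 e on C1. The same atoms then carry a charge of 0.01 e on C6 at the transition state and a charge of 0.27 e on C1. The two carbon-oxygen bonds remain to be checked, and there the calculation has C6-O4 with a bond order of 1.37 and C1-O7 with a bond order of 1.25.

How far has each of the four bonds come? H6-C6 has made 50% of its change in bond order, and H6-C1 has made 48% of its change in bond order. For the hydrogen between the oxygens, O4-H4 has made 59% of its change in bond order, and H4-O7 has made 59% of its change in bond order. The forecast that the transfer between the oxygens would lag does not hold: H4 is further along than H6. The four forming and breaking bonds have made 54% of their change in bond order on average, and the computed structure has a synchronicity of 0.94 at the transition state. On the shape of the transition state as a whole, the blind forecast that the transition state would be central holds: the transition state is central.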